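`Fc1ccc(/[CH:9]=[S+:3]/[O-:7])cc1.CS[CH:6]=[CH2:4]>>CS[C@@H:6]1[C@@H:9](c2ccc(F)cc2)[S:3][O:7][CH2:4]1`

`Fc1c(F)c(F)c(/[CH:9]=[S+:3]/[O-:7])c(F)c1F.CS[CH:6]=[CH2:4]>>CS[C@H:6]1[C@H:9](c2c(F)c(F)c(F)c(F)c2F)[S:3][O:7][CH2:4]1`

One class holds both reactions shown: taken from left to right as drawn, either one is a 1,3-dipolar cycloaddition of a sulfine (a thiocarbonyl oxide) to an alkene.

The single change between the two structures is the aryl group on C9: the 4-fluorophenyl member carries a 4-fluorophenyl group there, and the pentafluorophenyl member carries a pentafluorophenyl group. In the 4-fluorophenyl group, fluorine stands para to C9, and the ortho and meta positions bear hydrogen; in the pentafluorophenyl group, the ortho, meta and para positions all bear fluorine. On the left-hand side of each reaction stand two separate molecules. One is the sulfine, in which C9 is double-bonded to S3 and S3 is bonded to O7, with a formal positive charge on S3 and a formal negative charge on O7. The other is an alkene, with C6 double-bonded to C4 and a methylthio group on C6. On the right-hand side stands one uncharged molecule with a saturated ring of five atoms, running C9, S3, O7, C4, C6. Two bonds form, C9-C6 and O7-C4, and these close the ring. C9-S3 drops to a single bond, and C6-C4 drops to a single bond. The formal charges on S3 and O7 are gone. The aryl group is bonded directly to C9 on both sides, and C9 is an atom whose bonds change: on the left it is the carbon end of the sulfine, and on the right it is a ring atom between S3 and C6. The fluorine atoms stand further off, on the aryl ring.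

Only the medium changes; the reaction energies stay electronic and at B3LYP-D3(BJ)/def2-SVP; which member has the lower, that is the more negative, reaction energy is said only for differences above 1.0 kcal/mol; reactants and products keep their gas-phase structures, and the solvent model is applied to these in a single-point calculation; for both members the reaction energy is taken between the separate, relaxed molecules of the two sides, right-hand side less left-hand side. In the gas phase, -39.0 kcal/mol is computed as the reaction energy of the 4-fluorophenyl member, -39.5 kcal/mol as that of the pentafluorophenyl member; the two differ by 0.5 kcal/mol: too close to call. For the reaction energy in a conductor-like polarizable continuum model of acetonitrile the calculation returns -35.6 kcal/mol for the 4-fluorophenyl member and -36.8 kcal/mol for the pentafluorophenyl member: the pentafluorophenyl member is lower in reaction energy by 1.2 kcal/mol. The difference, the pentafluorophenyl member's reaction energy less the 4-fluorophenyl member's, is what a formal exchange would cost or give: the pentafluorophenyl member's reaction forwards together with the 4-fluorophenyl member's backwards. From the gas phase to the conductor-like model of acetonitrile, +3.4 kcal/mol is the shift of the 4-fluorophenyl member's reaction energy and +2.7 kcal/mol that of the pentafluorophenyl member's; the difference was -0.5 kcal/mol and becomes -1.2 kcal/mol: a change of 0.7 kcal/mol. In this class, where 480 pairs of 376 reactions are counted, this change of medium shifts a reaction energy by 3.4 kcal/mol and the difference within a pair by 0.6 kcal/mol, median sizes; in eight pairs out of ten the difference changes by at most 1.1 kcal/mol; of 374 pairs with a lower member in the gas phase, that member is still the lower in the conductor-like model of acetonitrile in 338, the other one in none, and the call is too close in 36; this pair is one of the pairs counted for the class. For a pair of the class that was not counted, the difference in the gas phase is kept as the estimate in the conductor-like model of acetonitrile, with 1.1 kcal/mol either way covering eight cases out of ten; the lower member stays the lower in 338 of 374 pairs that can be ranked; a difference changes by 0.6 kcal/mol in the median, a reaction energy on its own shifts by 3.4 kcal/mol: at least twice as much; whether the continuum model is right in itself, these counts do not say. In this pair the difference changes by 0.7 kcal/mol, within the rule's 1.1 kcal/mol; no ranking can be given in the gas phase; in the conductor-like model of acetonitrile the pentafluorophenyl member is the lower.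

How often such an estimate holds was counted on some computed cases of the class; for further cases it may hold less often.

The def2-SVP basis is too small for the bonds of oxidised sulfur. On the same geometries the more reliable ωB97M-V/def2-TZVP gives gas-phase reaction energies of -33.0 kcal/mol for the 4-fluorophenyl member and -32.9 kcal/mol for the pentafluorophenyl member.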